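`Br[c:9]1[cH:3][cH:6]o[cH:2]1.O=[N+]([O-])/[CH:5]=[CH:8]/C(F)(F)F`

Two carbon-carbon bonds have to be made: C6-C5 forms and C2-C8 forms. Both join a ring carbon next to the oxygen of `Br[c:9]1[cH:3][cH:6]o[cH:2]1` to one end of the alkene in `O=[N+]([O-])/[CH:5]=[CH:8]/C(F)(F)F`. C5 bears the nitro group and C8 the trifluoromethyl group; in the five-membered heterocycle, C2 stands next to C9, the carbon that carries bromine, and C6 stands next to C3. As the two bonds close, the remaining bonds are redrawn. C6-C3 drops to a single bond, C9-C2 drops to a single bond, and C5-C8 drops to a single bond, while C3-C9 rises to a double bond. No bond breaks outright. The result is the oxygen-bridged bicycle `O=[N+]([O-])[C@@H:5]1[C@H:6]2O[C@H:2]([C:9](Br)=[CH:3]2)[C@H:8]1C(F)(F)F`, in which bromine stays on the alkene carbon C9.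

At the saddle point the reacting atoms C6, C5, C8, C2, C9 and C3 form a ring of six atoms, and the approach is endo. The saddle point and the minima on both sides of it were optimised at B3LYP-D3(BJ)/def2-SVP in the gas phase; each further level is a single point on those geometries. How high is the barrier at the level of the geometries, what does the step give back there, and how does either number read once the level is exchanged?

On the convention: energies are given in electronic energy at B3LYP-D3(BJ)/def2-SVP in the gas phase, unless something else is named, and a barrier is counted from the separated molecules. For the climb to the saddle point the calculation finds a 6.3 kcal/mol barrier in electronic energy above the separated molecules at B3LYP-D3(BJ)/def2-SVP in the gas phase. The cycloadduct is reached with a reaction energy in electronic energy between the separate, relaxed molecules of the two sides at B3LYP-D3(BJ)/def2-SVP in the gas phase that comes to -19.2 kcal/mol.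

The next level keeps the name of the functional and its dispersion term and exchanges the basis set. There the computed result is a 6.0 kcal/mol barrier in electronic energy above the separated molecules at B3LYP-D3(BJ)/6-31G(d)//B3LYP-D3(BJ)/def2-SVP in the gas phase. Set against the level of the geometries, in electronic energy in the gas phase, the change from B3LYP-D3(BJ)/def2-SVP to B3LYP-D3(BJ)/6-31G(d)//B3LYP-D3(BJ)/def2-SVP moves the barrier, counted from the separated molecules, by 0.3 kcal/mol, which counts as about the same. The product side comes with a reaction energy in electronic energy between the separate, relaxed molecules of the two sides at B3LYP-D3(BJ)/6-31G(d)//B3LYP-D3(BJ)/def2-SVP in the gas phase that comes to -20.4 kcal/mol.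

With this second basis set retained and the dispersion term left out of the level's name, the single points yield a 16.2 kcal/mol barrier in electronic energy above the separated molecules at B3LYP/6-31G(d)//B3LYP-D3(BJ)/def2-SVP in the gas phase. Here, in electronic energy in the gas phase, the change from B3LYP-D3(BJ)/def2-SVP to B3LYP/6-31G(d)//B3LYP-D3(BJ)/def2-SVP raises the barrier, counted from the separated molecules, by 9.9 kcal/mol. For the whole step the same single points give a reaction energy in electronic energy between the separate, relaxed molecules of the two sides at B3LYP/6-31G(d)//B3LYP-D3(BJ)/def2-SVP in the gas phase that comes to -10.8 kcal/mol.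

The last level returns to the basis set of the geometries under another functional name. Its energies amount to an 8.9 kcal/mol barrier in electronic energy above the separated molecules at ωB97X-D/def2-SVP//B3LYP-D3(BJ)/def2-SVP in the gas phase, with a reaction energy in electronic energy between the separate, relaxed molecules of the two sides at ωB97X-D/def2-SVP//B3LYP-D3(BJ)/def2-SVP in the gas phase that comes to -25.0 kcal/mol. Against the starting level, in electronic energy in the gas phase, the change from B3LYP-D3(BJ)/def2-SVP to ωB97X-D/def2-SVP//B3LYP-D3(BJ)/def2-SVP raises the barrier, counted from the separated molecules, by 2.6 kcal/mol.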